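The trimethylsiloxy member: `C[Si](C)(C)O[C:3]1=[CH:9][C@@H:7](C)[S:6](=O)(=O)[CH2:8]1>>C[Si](C)(C)O[C:3](/[CH:9]=[CH:7]/C)=[CH2:8].O=[S:6]=O`

The isobutyl member: `CC(C)C[C:3]1=[CH:9][C@@H:7](C)[S:6](=O)(=O)[CH2:8]1>>CC(C)C[C:3](/[CH:9]=[CH:7]/C)=[CH2:8].O=[S:6]=O`

Each of the two reactions drawn here, read from left to right, is a cheletropic loss of sulfur dioxide from a 3-sulfolene to a diene.

The single change between the two structures is the group on C3. In the trimethylsiloxy member, C3 carries an oxygen, and that oxygen carries a silicon with three methyl groups. In the isobutyl member, C3 carries a methylene carbon joined to a carbon with two methyl groups. The rest of the drawing is shared. Each reactant is a five-membered ring. Going round it: C3, C9, C7, S6, C8, with a double bond between C9 and C3. S6 is a sulfone sulfur with two oxygens, C7 carries a methyl group and a hydrogen, and C8 is a ring methylene. In both reactions C7-S6 and C8-S6 break. C7-C9 rises to a double bond, C3-C8 rises to a double bond, and C9-C3 drops to a single bond. The changed group stays on C3, which stands in neither broken bond. C3 is bonded directly to C8, one of the two carbons that lose their bond to sulfur. The products are sulfur dioxide, holding S6 and its two oxygens, and an open-chain diene. In that diene C8 is a terminal methylene, C3 bears the changed group, and C7 bears the methyl group, with the C7-C9 double bond drawn trans.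

The geometries come from B3LYP-D3(BJ)/def2-SVP for both levels; two barriers that lie 1.0 kcal/mol or less apart count as too close to call; either member's barrier starts from the reactant at its lowest located minimum; all barriers here are electronic energies in the gas phase.

At B3LYP-D3(BJ)/def2-SVP, the trimethylsiloxy member has a barrier of 15.1 kcal/mol and the isobutyl member one of 19.5 kcal/mol; the gap is 4.4 kcal/mol, and the lower barrier is the trimethylsiloxy member's.

At ωB97M-V/def2-TZVP one finds a barrier of 29.4 kcal/mol for the trimethylsiloxy member and of 33.4 kcal/mol for the isobutyl member, a gap of 4.0 kcal/mol with the trimethylsiloxy member as the lower.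

Going from B3LYP-D3(BJ)/def2-SVP to ωB97M-V/def2-TZVP, the barrier of the trimethylsiloxy member moves by +14.3 kcal/mol, that of the isobutyl member by +13.9 kcal/mol; the gap between the two, counted as the isobutyl member's barrier less the trimethylsiloxy member's, changes from +4.4 kcal/mol to +4.0 kcal/mol, by 0.4 kcal/mol.

For the 438 pairs counted in this class, which 294 reactions make up, barriers move by 13.9 kcal/mol in the median, gaps by 0.6 kcal/mol, each taken without its sign; in eight of ten pairs the gap moves by 1.2 kcal/mol at most; the order that is called at B3LYP-D3(BJ)/def2-SVP, in 266 pairs, stands at ωB97M-V/def2-TZVP in 229, is turned round in none and is too close to call in 37; the count takes in this pair too.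

For a further pair of this class, the estimate of the gap at ωB97M-V/def2-TZVP is the gap at B3LYP-D3(BJ)/def2-SVP, to within 1.2 kcal/mol in eight cases of ten; against a gap's 0.6 kcal/mol, a barrier's own median move is 13.9 kcal/mol: twice as much or more; these numbers leave aside how near either level comes to the truth.

The gap of this pair moves by 0.4 kcal/mol, which lies within the 1.2 kcal/mol that covers eight cases of ten; and the order stands: the lower barrier is the trimethylsiloxy member's at B3LYP-D3(BJ)/def2-SVP and at ωB97M-V/def2-TZVP.

How often such an estimate holds was counted on some computed cases of the class; for further cases it may hold less often.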